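`CC(C)C[C:3]1=[C:5](Cl)[CH2:9][N:1]=[N:4][CH2:6]1`

Begin with the bonds C9-N1 and C6-N4, and read them in the reaction as drawn: `CC(C)C[C:3]1=[C:5](Cl)[CH2:9][N:1]=[N:4][CH2:6]1>>CC(C)C[C:3]([C:5](Cl)=[CH2:9])=[CH2:6].[N:1]#[N:4]`. The step drawn here, read from left to right, is a retro-Diels-Alder loss of dinitrogen from a 3,6-dihydropyridazine to a diene. What does the reactant hold? You have a six-membered ring, `CC(C)C[C:3]1=[C:5](Cl)[CH2:9][N:1]=[N:4][CH2:6]1`, whose ring atoms are C3, C5, C9, N1, N4 and C6. Where are its double bonds? One joins C3 and C5, and the other joins N1 and N4. C9 and C6 are methylene carbons: C9 links C5 to N1, and C6 links N4 to C3. What sits on the two remaining ring carbons? C5 bears the chlorine, and C3 bears the isobutyl group. Now look at the changes. C9-N1 breaks and C6-N4 breaks, and N1 and N4 leave as dinitrogen, `[N:1]#[N:4]`, in which N4-N1 rises to a triple bond. In the carbon fragment, C9-C5 rises to a double bond, C3-C6 rises to a double bond, and C5-C3 drops to a single bond. That fragment is the open-chain diene `[CH2:9]=[C:5](Cl)[C:3](=[CH2:6])CC(C)C`, with its methylene ends at C9 and C6. The barriers told here are electronic energies, all at B3LYP-D3(BJ)/def2-SVP; a solvent model enters by single points alone, on the geometries optimised in the gas phase; barriers are heights above the reactant at its lowest located minimum. For this step the calculation gives a barrier of 13.3 kcal/mol in a conductor-like polarizable continuum model of acetonitrile and of 14.3 kcal/mol in the SMD (solvation model based on density) continuum model of acetonitrile: a change of +1.0 kcal/mol. Among the steps counted for the class, 345 in all, a median shift of +0.7 kcal/mol is found, and a span of +0.5 kcal/mol to +0.9 kcal/mol for eight of ten; this step, itself counted, lies above that span. If a further step of this class is in question, its barrier in the conductor-like model of acetonitrile plus 0.7 kcal/mol stands for the one in the SMD model of acetonitrile, in most cases within 0.2 kcal/mol, the farthest that the span runs from its median; such a margin leaves each model's own error aside. Carried out on this step, the rule gives 13.3 kcal/mol plus 0.7 kcal/mol, that is 14.0 kcal/mol, while the SMD model of acetonitrile gives 14.3 kcal/mol, and that leaves 0.3 kcal/mol, outside the margin; without the 0.7 kcal/mol of the rule the gap is 1.0 kcal/mol.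

How often such an estimate holds was counted on some computed cases of the class; for further cases it may hold less often.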